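The forecaster could see the structures and the bonds that change, and it could see no number of the calculation. The reaction on its page is `FC(F)(F)[C:7]([CH:2]=[CH2:8])=[CH2:6].FC(F)[CH:4]=[O:3]>>FC(F)[C@@H:4]1[CH2:8][CH:2]=[C:7](C(F)(F)F)[CH2:6][O:3]1`. As drawn, from left to right, this step is a hetero-Diels-Alder reaction of a diene with a heterodienophile. Partner A is `[CH2:8]=[CH:2][C:7](=[CH2:6])C(F)(F)F`, which bears C2, C6, C7 and C8, and partner B is `[O:3]=[CH:4]C(F)F`, which bears O3 and C4. Partner A has the trifluoromethyl group on C7, and partner B has the difluoromethyl group on C4. In the drawing, two bonds form, C8-C4 and C6-O3, and they close a six-membered ring of O3, C4, C8, C2, C7 and C6. C2-C7 gains double-bond character, while C4-O3, C8-C2 and C7-C6 each drop to a single bond.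

The forecaster reasoned that the difluoromethyl group would make C4 quite electrophilic and the aldehyde a good electron acceptor. It reasoned that the trifluoromethyl group would pull electron density out of the diene and weaken it as a donor. The forecaster concluded that the two effects would partly cancel and that the barrier would sit somewhat above that of an unsubstituted diene with a simple aldehyde. The forecaster expected C8 to attack C4 first because C8 sits on the vinyl arm remote from the trifluoromethyl group. It concluded that C8-C4 would be the more advanced of the two bonds. The forecaster expected C6-O3 to be clearly longer because the trifluoromethyl group next door should deactivate C6 and a carbonyl oxygen should be a weak nucleophile. The forecaster judged that the transition state would sit central on the path.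

Now the calculation, beginning with the two partners apart. The level is ωB97M-V/def2-TZVP//B3LYP-D3(BJ)/def2-SVP in the gas phase, the energies are given in electronic energy and a barrier is counted from the separated molecules, unless something else is named. Partner A has the HOMO of partner A at -7.2 eV at B3LYP-D3(BJ)/def2-SVP and the LUMO of partner A at -1.5 eV at B3LYP-D3(BJ)/def2-SVP. Partner B carries the HOMO of partner B at -7.8 eV at B3LYP-D3(BJ)/def2-SVP and the LUMO of partner B at -1.9 eV at B3LYP-D3(BJ)/def2-SVP. Across the pair, the gap from the HOMO of partner A to the LUMO of partner B at B3LYP-D3(BJ)/def2-SVP, 5.3 eV, is smaller than the gap from the HOMO of partner B to the LUMO of partner A at B3LYP-D3(BJ)/def2-SVP, 6.3 eV.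

Next comes the climb. A first figure for it is a barrier that comes to 12.4 kcal/mol above the separated molecules, in electronic energy at B3LYP-D3(BJ)/def2-SVP in the gas phase. That figure can be taken apart into what each partner pays and what the pair gets back: the 22.1 kcal/mol of electronic energy to distort partner A, the 13.4 kcal/mol of electronic energy to distort partner B and the electronic interaction energy of -23.1 kcal/mol between them add up to the barrier of 12.4 kcal/mol in electronic energy above the separated molecules at B3LYP-D3(BJ)/def2-SVP in the gas phase. Between the two partners, the electronic distortion energy of partner B at B3LYP-D3(BJ)/def2-SVP in the gas phase, 13.4 kcal/mol, is smaller than that of partner A, 22.1 kcal/mol. The calculation's main figure for the climb is a barrier that comes to 18.9 kcal/mol above the separated molecules, in electronic energy at ωB97M-V/def2-TZVP//B3LYP-D3(BJ)/def2-SVP in the gas phase. The blind forecast of 24.0 kcal/mol for the barrier in electronic energy above the separated molecules at ωB97M-V/def2-TZVP//B3LYP-D3(BJ)/def2-SVP in the gas phase proved 5.1 kcal/mol too high. Beyond the saddle point lies the product, with a reaction energy that comes to -35.8 kcal/mol between the separate, relaxed molecules of the two sides, in electronic energy at ωB97M-V/def2-TZVP//B3LYP-D3(BJ)/def2-SVP in the gas phase.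

Now the two new bonds at the saddle point. The optimised structure has C8-C4 at 2.10 Å at the transition state. The forecast of 2.05 Å for C8-C4 proved 0.05 Å too short, which counts as a hit. The carbon-oxygen bond comes in with C6-O3 at 2.03 Å. The forecast of 2.25 Å for C6-O3 proved 0.22 Å too long. For scale, the path ends with C8-C4 at 1.53 Å at the product end of the path and C6-O3 at 1.42 Å.

Bond orders take the question further: bond orders are Wiberg bond orders in the IAO basis and charges are IAO charges, at B3LYP-D3(BJ)/def2-SVP. The two new bonds stand at a bond order of 0.42 for C8-C4 at the transition state and a bond order of 0.34 for C6-O3. Along the old diene chain the calculation has a bond order of 1.46 for C8-C2, a bond order of 1.35 for C2-C7 and a bond order of 1.46 for C7-C6. The old carbonyl shows a bond order of 1.48 for C4-O3. Measured against the whole path, C8-C4 has made 42% of its change in bond order, and C6-O3 has made 35% of its change in bond order. The two forming bonds have made 38% of their change in bond order on average. The pair of new bonds has a synchronicity of 0.91 at the transition state. The path has a single stage. The blind forecast that the transition state would be central does not hold: the transition state is early.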